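The forecaster pictured a short-lived dipole that should react readily even with an unactivated alkyne, because its high-lying occupied orbital should be concentrated on sulfur. The step drawn here, read from left to right, is a 1,3-dipolar cycloaddition of a nitrile sulfide to an alkyne. Partner A is `[CH:3]#[N+:8][S-:1]`, which bears S1, C3 and N8, and partner B is `C[C:9]#[C:6]C`, which bears C6 and C9. Partner A is a chain of three heavy atoms: C3 carries one hydrogen and is triply bonded to N8, and N8, with a formal positive charge, is joined to S1, with a formal negative charge. Partner B has a triple bond between C9 and C6, and each of these two carbons carries a methyl group. Two bonds form, C3-C9 and S1-C6, and they close a five-membered ring in which S1 and N8 are bonded to each other. The hydrogen stays on C3 and the methyl groups stay on C9 and C6.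

The forecaster reasoned that the strong driving force of closing an aromatic ring should keep the barrier moderate. The forecaster argued that sulfur should be a large atom with a long covalent radius and a diffuse lone pair. From this it expected the S1-C6 bond of the product to be much longer than the carbon-carbon bond. The S1-C6 separation at the transition state should likewise be noticeably longer than the C3-C9 separation. The forecaster judged the carbon end of the dipole to be the more compact terminus and the more electrophilic one toward an electron-rich alkyne. C3-C9 should therefore be somewhat further along in bond formation. The forecaster pictured a transition state between early and late. The forecaster concluded that both new bonds should be partly formed and that the saddle point should be central.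

The calculation locates a saddle point with a single imaginary frequency of 383i cm-1, and along the path the bonds change in one stage. The height of that saddle point comes next. The level is ωB97M-V/def2-TZVP//B3LYP-D3(BJ)/def2-SVP in the gas phase and the energies are given in electronic energy, unless something else is named; a barrier is counted from the separated molecules. A first figure for the climb is a barrier of 9.5 kcal/mol in electronic energy above the separated molecules at B3LYP-D3(BJ)/def2-SVP in the gas phase. The figure to weigh is a barrier of 13.9 kcal/mol in electronic energy above the separated molecules at ωB97M-V/def2-TZVP//B3LYP-D3(BJ)/def2-SVP in the gas phase. The blind forecast of 14.0 kcal/mol for the barrier in electronic energy above the separated molecules at ωB97M-V/def2-TZVP//B3LYP-D3(BJ)/def2-SVP in the gas phase was 0.1 kcal/mol too high, which counts as a hit. Past the saddle point the path ends at the product, with a -86.1 kcal/mol reaction energy in electronic energy between the separate, relaxed molecules of the two sides at ωB97M-V/def2-TZVP//B3LYP-D3(BJ)/def2-SVP in the gas phase.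

Deforming each partner into its shape at the saddle point has a price: the electronic distortion energy of partner A at B3LYP-D3(BJ)/def2-SVP in the gas phase, 12.3 kcal/mol, is larger than that of partner B, 8.8 kcal/mol. Set against this price stands an electronic interaction energy of -11.7 kcal/mol between the two distorted partners at the transition state at B3LYP-D3(BJ)/def2-SVP in the gas phase. The frontier orbitals offer two pairings between the partners. Partner A brings the HOMO of partner A at -6.3 eV at B3LYP-D3(BJ)/def2-SVP and the LUMO of partner A at -0.7 eV at B3LYP-D3(BJ)/def2-SVP. Partner B brings the HOMO of partner B at -6.8 eV at B3LYP-D3(BJ)/def2-SVP and the LUMO of partner B at 1.5 eV at B3LYP-D3(BJ)/def2-SVP. Of the two pairings, the gap from the HOMO of partner B to the LUMO of partner A at B3LYP-D3(BJ)/def2-SVP, 6.1 eV, is smaller than the gap from the HOMO of partner A to the LUMO of partner B at B3LYP-D3(BJ)/def2-SVP, 7.8 eV.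

How far apart are the reacting atoms at the saddle point? On the carbon side, the optimised structure has a C3-C9 distance of 2.22 Å at the transition state. The forecast of 2.25 Å for C3-C9 was 0.03 Å too long, which counts as a hit. The same pair of atoms ends with a C3-C9 distance of 1.43 Å at the product end of the path. On the sulfur side, the structure has an S1-C6 distance of 2.96 Å at the transition state. The forecast of 2.50 Å for S1-C6 was 0.46 Å too short. The finished bond has an S1-C6 distance of 1.73 Å at the product end of the path.

A second measure comes from the electrons shared between the atoms. The bond orders are of Wiberg's kind, in the IAO basis and the charges are IAO charges, at B3LYP-D3(BJ)/def2-SVP. The forming bonds show a bond order of 0.26 for C3-C9 at the transition state and a bond order of 0.19 for S1-C6. The two triple bonds of the partners show a bond order of 2.25 for C3-N8 and a bond order of 2.54 for C9-C6. Charge sits on the reacting atoms as well. For sulfur, the path pairs S1 with a charge of -0.09 e at the reactant end of the path with S1 with a charge of -0.02 e at the transition state. At the alkyne end of that bond stands C6 with a charge of -0.06 e at the reactant end of the path, beside C6 with a charge of -0.01 e at the transition state. The other forming bond has C3 with a charge of -0.07 e at the reactant end of the path, beside C3 with a charge of -0.05 e at the transition state, at one end. Its far end has C9 with a charge of -0.08 e at the reactant end of the path, beside C9 with a charge of -0.08 e at the transition state.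

How far have the bonds travelled toward the product? C3-C9 has covered 20% of the way to its product bond order at the transition state, and S1-C6 has covered 16% of the way to its product bond order. At the transition state, C3-C9 and S1-C6 are about equally far along, with a synchronicity of 0.87 at the transition state. The two forming bonds have made 18% of their change in bond order on average at the transition state. The blind forecast that the transition state would be central does not hold: the saddle point is early.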